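`Cl[C:5]#[N+:2][O-:1].CC(C)(C)C(=O)[CH:9]=[CH2:8]`

Two molecules meet in both reactions. One is the same vinyl ketone, `[CH2:8]=[CH:9]C(=O)C(C)(C)C`, whose carbonyl sits on C9 of the double bond between C9 and C8 and carries a tert-butyl group on its other side. C8 is the terminal carbon. The other is a nitrile oxide, in which C5 is bonded to N2 and N2 to O1. In the chloro member it is `[O-:1][N+:2]#[C:5]Cl`, with chlorine on C5; in the hydrogen member it is `[CH:5]#[N+:2][O-:1]`, with hydrogen on C5. Two bonds form, C5-C9 and O1-C8, and the product holds a five-membered ring of C5, N2, O1, C8 and C9. The one change therefore stands directly on a reacting atom, and that atom gains a bond to the carbon that carries the carbonyl.

What might swapping hydrogen for chlorine do to the barrier? The forecaster reasoned that chlorine would pull electron density out of the dipole and weaken its main orbital interaction with the enone. The forecaster argued that a chlorine on C5 would have to approach C9 past the carbonyl and its tert-butyl neighbour, and that bending the dipole would cost more with the heavier group. From the structures one would expect these two effects to point the same way. The forecaster concluded that the hydrogen member would have the lower barrier and guessed a figure for the gap.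

The level is ωB97M-V/def2-TZVP//B3LYP-D3(BJ)/def2-SVP in the gas phase and the energies are given in electronic energy, unless something else is named; a barrier is counted from the separated molecules. On the direction of the effect, the blind forecast that the hydrogen member would have the lower barrier does not hold: the barrier in electronic energy above the separated molecules at ωB97M-V/def2-TZVP//B3LYP-D3(BJ)/def2-SVP in the gas phase for the hydrogen member, 12.8 kcal/mol, is higher than that for the chloro member, 8.2 kcal/mol. In the calculation, the barrier in electronic energy above the separated molecules at ωB97M-V/def2-TZVP//B3LYP-D3(BJ)/def2-SVP in the gas phase of the chloro member lies 4.6 kcal/mol below that of the hydrogen member. The blind forecast of 2.5 kcal/mol for the gap by which the hydrogen member would lie below the other, both barriers taken in electronic energy above the separated molecules at ωB97M-V/def2-TZVP//B3LYP-D3(BJ)/def2-SVP in the gas phase, came out 7.1 kcal/mol too large.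

What do the two transition states look like? Bond orders are Wiberg bond orders in the IAO basis and charges are IAO charges, at B3LYP-D3(BJ)/def2-SVP. The transition state is early in both members. C5 is the atom that carries the group, and C5-C9 is the bond to ask about next. C5-C9 at the transition state of the hydrogen member, 2.25 Å, is shorter than that bond at the transition state of the chloro member, 2.35 Å.

The other new bond, O1-C8, closes on the terminal carbon. The optimised hydrogen structure has C5-C9 at 2.25 Å and O1-C8 at 2.23 Å at the transition state of the hydrogen member, and the chloro structure has C5-C9 at 2.35 Å and O1-C8 at 2.25 Å at the transition state of the chloro member. The two members are about the same in the O1-C8 distance, the charge on O1, the charge on C9 and the charge on C8, all at the transition state.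

How evenly do the two new bonds come in within each member? C5-C9 and O1-C8 are about equally far along at the transition state of the hydrogen member, and O1-C8 and C5-C9 are about equally far along at the transition state of the chloro member.

What charge sits on the atom that carries the group? At the saddle points, the charge on C5 at the transition state of the chloro member, -0.06 e, is more positive than that at the transition state of the hydrogen member, -0.13 e.

Where does each step end? With the ring closed, the reaction energy in electronic energy between the separate, relaxed molecules of the two sides at ωB97M-V/def2-TZVP//B3LYP-D3(BJ)/def2-SVP in the gas phase for the hydrogen member, -46.0 kcal/mol, is higher than that for the chloro member, -57.8 kcal/mol.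

The calculation also holds a second pair of barriers, taken from the energies of the optimisation: the barrier in electronic energy above the separated molecules at B3LYP-D3(BJ)/def2-SVP in the gas phase for the chloro member, 3.2 kcal/mol, is lower than that for the hydrogen member, 8.8 kcal/mol.

Does the C5-C9 distance at the transition state go along with the barrier here?

In this pair the lower barrier in electronic energy above the separated molecules at ωB97M-V/def2-TZVP//B3LYP-D3(BJ)/def2-SVP in the gas phase goes with the longer C5-C9 distance at the transition state.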